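The reactant `C/[CH:3]=[C:2](O)\[C:4](N)=[CH:6]/O` is an open chain of four carbons, C3, C2, C4 and C6, drawn with two double bonds and a single bond between them. The chain ends carry one group each: a methyl group on C3 and a hydroxy group on C6. The inner carbons are substituted too, C2 by a hydroxy group and C4 by an amino group. In the product `C[CH:3]1[C:2](O)=[C:4](N)[CH:6]1O` the same four carbons make up a four-membered ring. The bond C6-C3 forms and closes the ring. C2-C3 drops to a single bond, C4-C6 drops to a single bond, and C2-C4 rises to a double bond. The methyl group and the hydroxy group of the former chain ends then sit on the two saturated ring carbons, while the amino group and the other hydroxy group stay on the remaining double bond.

From the structures the forecaster reasoned that one bond forms while none breaks, so the four electrons of the double bonds should reorganise in one continuous motion. The path was therefore expected to run in a single stage. The forecaster argued that closing a small ring and giving up the conjugation of the chain should make the step cost energy. It reasoned that the transition state should for that reason look like the ring and would be late. The barrier was expected to be roughly the cost of the reverse opening plus the energy of the closure, and the forecaster thought that the substituents would ease it a little.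

For the course of the path two conventions are needed: bond orders are Wiberg bond orders in the IAO basis and charges are IAO charges, and energies are given in electronic energy at B3LYP-D3(BJ)/def2-SVP in the gas phase, unless something else is named, and a barrier is counted from the minimum at the reactant end of the path. The quantity to watch is the distance between the two chain ends and the bond order that builds up across it. In the middle of the bond changes, 50% into the stretch of the path in which the bonds change, the electronic energy at B3LYP-D3(BJ)/def2-SVP in the gas phase stands at 50.3 kcal/mol above the minimum at the reactant end of the path; C6-C3 is 2.32 Å long (bond order 0.45). On the shape of the path, the blind forecast that the path would run in one stage holds: the path has a single stage. The place of the saddle point is the next question, and the transition state comes at 54% of the stretch of the path in which the bonds change. On its position, the blind forecast that the transition state would be late does not hold: judged by how far the bond changes have come, the transition state is central. The height of the saddle point comes with it: the calculation gives a 50.5 kcal/mol barrier in electronic energy above the minimum at the reactant end of the path at B3LYP-D3(BJ)/def2-SVP in the gas phase, and beside it a 52.0 kcal/mol barrier in electronic energy above the minimum at the reactant end of the path at ωB97M-V/def2-TZVP//B3LYP-D3(BJ)/def2-SVP in the gas phase. As for the height, the blind forecast of 37.0 kcal/mol for the barrier in electronic energy above the minimum at the reactant end of the path at B3LYP-D3(BJ)/def2-SVP in the gas phase came out 13.5 kcal/mol too low. What remains is the state of the ring bond near the product end of the changes: 98% into the stretch of the path in which the bonds change, the electronic energy at B3LYP-D3(BJ)/def2-SVP in the gas phase stands at 25.6 kcal/mol above the minimum at the reactant end of the path; C6-C3 is 1.74 Å long (bond order 0.87).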